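`CC[C:9](=O)[CH2:6][CH:4](O)O`

Two bonds have to break here, C4-H4 and C6-C9, and one new bond, C9-H4, forms. Alongside these, C4-C6 rises to a double bond. Written out with its labels, the step is `CC[C:9](=O)[CH2:6][CH:4](O)O>>O[C:4](O)=[CH2:6].CC[CH:9]=O`.

Look at the starting material, `CC[C:9](=O)[CH2:6][CH:4](O)O`. C9 is the ketone carbon and carries an ethyl group. C6 is the methylene between that carbonyl and C4. C4 bears two hydroxyl groups and the hydrogen H4. For the molecule to split, H4 has to leave C4 and land on C9, while C9 lets go of C6. The carbonyl fragment then comes away as the aldehyde `CC[CH:9]=O`, and what remains of C4 and C6 is the alkene `[CH2:6]=[C:4](O)O`, with both hydroxyl groups still on C4. At the saddle point the reacting atoms C4, C6, C9 and H4 form a ring of four atoms.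

The saddle point and the minima on both sides of it were optimised at B3LYP-D3(BJ)/def2-SVP. Every other level named below is a single point on those structures. A chemist who reads a barrier in a paper reads a barrier at some level. How high is the climb for this cleavage at the level of the geometries? What do the other three levels make of the same saddle point? And by how much does each of the two levels with the triple-zeta basis differ from the starting value?

A word on conventions comes before any energy: unless something else is named, an energy here is an electronic energy at B3LYP-D3(BJ)/def2-SVP in the gas phase, and a barrier is counted from the minimum at the reactant end of the path.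

Now the climb itself, taken level by level, starting with the two that share the basis set of the geometries. For the cleavage of `CCC(=O)CC(O)O`, with the saddle point and the minima on both sides kept as optimised at B3LYP-D3(BJ)/def2-SVP, the barrier in electronic energy above the minimum at the reactant end of the path in the gas phase comes to 70.4 kcal/mol at B3LYP-D3(BJ)/def2-SVP, 71.4 kcal/mol at B3LYP/def2-SVP, 74.8 kcal/mol at M06-2X/def2-TZVP and 74.2 kcal/mol at ωB97M-V/def2-TZVP.

The reaction energies are a separate matter, counted between the two ends of the path. At the level of the geometries the split into aldehyde and alkene comes out as a 23.8 kcal/mol reaction energy in electronic energy between the minima at the two ends of the path at B3LYP-D3(BJ)/def2-SVP in the gas phase. Without the dispersion term the calculation has a 23.3 kcal/mol reaction energy in electronic energy between the minima at the two ends of the path at B3LYP/def2-SVP//B3LYP-D3(BJ)/def2-SVP in the gas phase. The next single point yields a 24.7 kcal/mol reaction energy in electronic energy between the minima at the two ends of the path at M06-2X/def2-TZVP//B3LYP-D3(BJ)/def2-SVP in the gas phase. The remaining one gives a 25.1 kcal/mol reaction energy in electronic energy between the minima at the two ends of the path at ωB97M-V/def2-TZVP//B3LYP-D3(BJ)/def2-SVP in the gas phase.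

That leaves the shifts in the barrier against the level of the geometries, in the same order of levels. For the one, going from B3LYP-D3(BJ)/def2-SVP to M06-2X/def2-TZVP//B3LYP-D3(BJ)/def2-SVP, in electronic energy in the gas phase, raises the barrier, counted from the minimum at the reactant end of the path, by 4.5 kcal/mol. For the other, going from B3LYP-D3(BJ)/def2-SVP to ωB97M-V/def2-TZVP//B3LYP-D3(BJ)/def2-SVP, in electronic energy in the gas phase, raises the barrier, counted from the minimum at the reactant end of the path, by 3.9 kcal/mol.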